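Trust only what is drawn: `FC(F)(F)c1cccc(/[CH:6]=[CH:2]/[CH2:9][B:3]2OCCO2)c1>>FC(F)(F)c1cccc([C@@H:6]([CH:2]=[CH2:9])[B:3]2OCCO2)c1`. On the left, C6 carries the benzene ring with its trifluoromethyl group, and a double bond joins C6 to C2. C9 is the methylene end of the chain and carries B3, which also bears the two oxygens of its ring. On the right, B3 sits on C6, next to the aryl ring, and C2 and C9 form a vinyl group.

The step drawn here, read from left to right, is a 1,3-borotropic shift of an allylboron compound.

B3-C6 forms and B3-C9 breaks. C9-C2 rises to a double bond and C2-C6 drops to a single bond.

What should one believe before any number? The forecaster reasoned that a step with no outside partner would pass in one stage through a single saddle point, with B3 bridging C9 and C6. It argued that the two oxygens would feed the empty orbital on boron and that this would make boron a poorer acceptor and the barrier larger. The forecaster reasoned that the alkene would lose its conjugation with the ring and that the right-hand side should lie above the left. That cost should leave the transition state late, on the side of the right-hand structure. The forecaster expected the forming and the breaking bond to change together with neither leading. It reasoned that the intrinsic cost of the shift and the uphill reaction would fix the barrier.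

None of that is taken on trust here. The level is B3LYP-D3(BJ)/def2-SVP in the gas phase and the energies are given in electronic energy, unless something else is named; a barrier is counted from the minimum at the reactant end of the path. By bond order is meant the Wiberg bond order in the IAO basis.

How far does B3 stand from C6, and from C9, as the stretch opens? 1% into the stretch of the path in which the bonds change, the electronic energy at B3LYP-D3(BJ)/def2-SVP in the gas phase stands at 17.8 kcal/mol above the minimum at the reactant end of the path; B3-C6 is 2.49 Å long (bond order 0.08), B3-C9 is 1.57 Å long (0.91).

Where, then, does the transition state lie? The transition state lies at 51% of the stretch of the path in which the bonds change. As for the position of the saddle, the blind forecast that the transition state would be late does not hold: judged by how far the bond changes have come, the transition state is central.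

How high is that saddle? The calculation finds a 41.8 kcal/mol barrier in electronic energy above the minimum at the reactant end of the path at B3LYP-D3(BJ)/def2-SVP in the gas phase. Beside it stands a 40.2 kcal/mol barrier in electronic energy above the minimum at the reactant end of the path at ωB97M-V/def2-TZVP//B3LYP-D3(BJ)/def2-SVP in the gas phase. The blind forecast of 33.0 kcal/mol for the barrier in electronic energy above the minimum at the reactant end of the path at B3LYP-D3(BJ)/def2-SVP in the gas phase was 8.8 kcal/mol too low.

Does one of the two bonds at B3 run ahead of the other? B3-C6 reaches half of its change at 49% of the stretch of the path in which the bonds change, and B3-C9 reaches half of its change at 47% of that stretch. On the sequence of these two, the blind forecast that the two bonds would change together along the path is left without a verdict here.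

How many stages does the path have? The forecast that the path would run in one stage holds: the path has a single stage.

What remains of B3-C9 further along, and what has become of B3-C6? 97% into the stretch of the path in which the bonds change, the electronic energy at B3LYP-D3(BJ)/def2-SVP in the gas phase stands at 22.6 kcal/mol above the minimum at the reactant end of the path; B3-C6 is 1.57 Å long (bond order 0.87), B3-C9 is 2.54 Å long (0.08).

Careful: at 97% of that stretch the path is not yet at its end: the energy there lies 16.7 kcal/mol above the minimum at the product end of the path. The step as a whole carries a reaction energy in electronic energy between the minima at the two ends of the path at B3LYP-D3(BJ)/def2-SVP in the gas phase that comes to 5.9 kcal/mol.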